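The bonds to be made or changed in `C/[CH:8]=[C:4](\N)[CH:3]=[O:7]>>C[CH:8]1[O:7][CH:3]=[C:4]1N` are C8-O7, C4-C8, C4-C3 and C3-O7.

Sorted by what happens to the bonds, this step stands with steps that start from one molecule, from a public data set, recomputed alike, in which likewise a carbon-oxygen bond forms, a carbon-carbon single bond becomes a double bond, a carbon-carbon double bond becomes a single bond and a carbon-oxygen double bond becomes a single bond. Of a structure only the changing bonds, and which of them have an atom in common, decide on membership; 9 non-hydrogen atoms is the largest member's size.

What is the reactant? It is a single open-chain molecule with four carbons in a row: the methyl carbon, C8, C4 and C3. C8 carries the methyl group and one hydrogen, and a double bond joins it to C4. C4 bears the amino group, and a single bond joins it to C3. C3 is the carbon of an aldehyde group, with one hydrogen and a double bond to O7.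

Which atoms meet, and what becomes of the bonds between them? O7 reaches across to C8, and C8-O7 forms as the one new bond. No bond breaks. C4-C8 drops to a single bond, C4-C3 rises to a double bond, and C3-O7 drops to a single bond.

What is new in the product? It has a four-membered ring of C8, O7, C3 and C4, and the ring holds one oxygen. The amino group now stands on a ring carbon of the new double bond, and the methyl group on the saturated ring carbon bonded to oxygen.

Geometries from B3LYP-D3(BJ)/def2-SVP; on them electronic energies in the gas phase, barriers from the minimum at the reactant end of the path.

This step's barrier is 54.1 kcal/mol at B3LYP/def2-SVP and 54.3 kcal/mol at B3LYP-D3(BJ)/def2-SVP: it moves by +0.2 kcal/mol. That move has a median of +0.3 kcal/mol in its class (123 steps computed alike) and runs from -0.2 kcal/mol to +0.7 kcal/mol in eight of ten: this step lies inside that span. A small median move, +0.3 kcal/mol: the allowance is what to mind; what carries over to a next step computed alike is the barrier at B3LYP/def2-SVP plus the class's median, with an allowance of 0.5 kcal/mol, as an estimate of the barrier at B3LYP-D3(BJ)/def2-SVP: the sum lay that near in eight of ten or more of the steps counted. This step itself: 54.1 kcal/mol at B3LYP/def2-SVP against 54.3 kcal/mol at B3LYP-D3(BJ)/def2-SVP, 0.2 kcal/mol apart; with the median added 54.4 kcal/mol, 0.1 kcal/mol apart: within the allowance. This step belongs to the 123 steps counted.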